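What has to be known about `Fc1ccc(F)c(c1)S(=O)(=O)N[c:2]1c(F)cc(Oc2c3cc(c(cc3ncc2)OC)OC)[cH:9][cH:8]1.F[C:6](F)F>>O(c1cc2c(nccc2OC2C=C([C:2]([C@@H:8]([CH:9]=2)[C:6](F)(F)F)NS(=O)(=O)c2c(F)ccc(c2)F)F)cc1OC)C`? The forecaster thought of the trifluoromethyl radical as strongly electrophilic and of the ring as fairly rich in electrons, with nitrogen and oxygen donors. The forecaster reasoned that this polar match should hold the barrier down. What else might help? It assumed that the large, polarizable substrate would add dispersion attraction as the two molecules approached. The forecaster argued that long-range contact of this kind should lower a value counted from the isolated molecules. And what must be paid? The forecaster judged that the ring would give up its aromatic character, and that the new carbon-carbon bond would more than repay the loss. It concluded that the step should be clearly exothermic and the transition state early. How long should the forming bond then be? The forecaster inferred that an early transition state would have a long forming bond, well above its final length.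

What can be read off the drawing with certainty? C6 is the radical carbon and carries three fluorines. C8 is a ring carbon with one hydrogen, bonded to C2 and C9. C2 carries the sulfonamide nitrogen. One bond forms, C8-C6, and none breaks. C8-C2 and C9-C8 each drop to a single bond. As drawn, the step is an addition of a small carbon radical to a carbon of a six-membered aromatic ring.

Where do the numbers come from? The structures and energies stem from the neural network potential OrbMol v2. Here barriers count from the separate molecules, in gas-phase electronic energy.

How high is the climb? The computation yields a 3.2 kcal/mol barrier. The blind forecast of 4.0 kcal/mol for the barrier turned out 0.8 kcal/mol too high. What separates the two sides in energy? The balance comes to a reaction energy of -22.4 kcal/mol between the isolated, relaxed molecules of the two sides. The path began from one initial conformer.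

How do the two ring bonds at C8 look? Computed geometry gives C8-C2 of length 1.39 Å at the reactant end and C9-C8 at 1.39 Å at the start of the path. Next come C8-C2 at 1.42 Å at the saddle point and C9-C8 at 1.41 Å at the transition state. The third pair is C8-C2 at 1.50 Å at the path's end and C9-C8 at 1.50 Å at the path's end.

That leaves the forming bond: how long is it? The computed structure shows a C8-C6 distance of 1.54 Å at the product end. Beside it stands C8-C6 at 2.20 Å at the transition state. The guess of 2.30 Å for C8-C6 lay 0.10 Å too long. The potential aims to copy ωB97M-V/def2-TZVPD. One shift fitted to DFT on related steps raised the energy of the separated reactants by four tenths of a kcal/mol.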